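`[CH3:7][OH:5].C[C:3](c1c(F)c(F)c(F)c(F)c1F)=[O:1]>>[CH2:7]=[O:5].C[C@H:3](c1c(F)c(F)c(F)c(F)c1F)[OH:1]`

`[CH3:7][OH:5].C[C:3](c1ccoc1)=[O:1]>>[CH2:7]=[O:5].C[C@@H:3](c1ccoc1)[OH:1]`

One class holds both reactions shown: taken from left to right as drawn, either one is an uncatalysed transfer of two hydrogens from an alcohol to a carbonyl group.

The two reactions differ in the ring bonded to C3. In the pentafluorophenyl member it is a six-membered carbon ring bearing five fluorine atoms; in the 3-furyl member it is a five-membered ring of four carbons and one oxygen, joined to C3 through a ring carbon separated from the ring oxygen by one further ring carbon. On the left-hand side of each reaction stand methanol, with C7 bonded to O5 and H7 and with H5 on O5, and a ketone, in which C3 carries a methyl group, the ring and a double bond to O1. On the right-hand side stand formaldehyde, with C7 doubly bonded to O5, and a secondary alcohol, in which C3 carries the methyl group, the ring, the former H7 and O1, with the former H5 on O1. In both members the right-hand side has two bonds that the left-hand side lacks, H7-C3 and H5-O1, and two are gone, H7-C7 and O5-H5. C7-O5 rises to a double bond, and C3-O1 drops to a single bond. On the left-hand side the changed ring is attached directly to C3, the carbonyl carbon, which places it next to an atom whose bonds change. On the right-hand side it is attached to C3 again, now the carbon bearing H7 and O1. C7 and O5 belong to another molecule on both sides.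

Both reaction energies are defined alike: the difference between the separate, relaxed molecules of the two sides, with the left-hand side subtracted; gas phase and electronic energy are common to the four reaction energies; the four numbers rest on the structures optimised at B3LYP-D3(BJ)/def2-SVP; lower means more negative or less positive, and a lower member is named only where the two differ by more than 1.0 kcal/mol. The pentafluorophenyl member has a reaction energy of 4.9 kcal/mol at B3LYP-D3(BJ)/def2-SVP, the 3-furyl member one of 12.0 kcal/mol: a difference of 7.1 kcal/mol, and the pentafluorophenyl member lies lower. At ωB97M-V/def2-TZVP the pentafluorophenyl member shows a reaction energy of 4.5 kcal/mol, the 3-furyl member one of 11.4 kcal/mol; the two differ by 6.9 kcal/mol, with the pentafluorophenyl member the lower. Run the 3-furyl member's reaction forwards and the pentafluorophenyl member's backwards, on paper: the energy of that exchange is the 3-furyl member's reaction energy less the pentafluorophenyl member's. Putting ωB97M-V/def2-TZVP in place of B3LYP-D3(BJ)/def2-SVP shifts the pentafluorophenyl member's reaction energy by -0.4 kcal/mol and the 3-furyl member's by -0.6 kcal/mol; with its sign, the difference is +7.1 kcal/mol before and +6.9 kcal/mol after the change, 0.2 kcal/mol apart. From 225 reactions of this class 249 pairs were formed and counted: a reaction energy shifts by 0.6 kcal/mol in the median, a difference by 0.5 kcal/mol (sizes only); eight in ten differences change by 1.2 kcal/mol at most; a lower member is named at B3LYP-D3(BJ)/def2-SVP in 157 pairs; at ωB97M-V/def2-TZVP that member stays lower in 139, gives way in none, and the call is too close in 18; this pair is part of that count. Given a further pair from this class, no correction is applied: the difference at B3LYP-D3(BJ)/def2-SVP is taken over at ωB97M-V/def2-TZVP, and eight times out of ten that misses by 1.2 kcal/mol or less; in 139 of the 157 ranked pairs the lower member stays the same; single reaction energies are shifted more, but less than twice as much: 0.6 kcal/mol against 0.5 kcal/mol in the median; agreement between the two settings is counted; the accuracy of either level is a separate matter. This pair's own difference changes by 0.2 kcal/mol between the two settings, within the rule's 1.2 kcal/mol; at B3LYP-D3(BJ)/def2-SVP as at ωB97M-V/def2-TZVP, the lower reaction energy belongs to the pentafluorophenyl member.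

How often such an estimate holds was counted on some computed cases of the class; for further cases it may hold less often.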